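Let us begin with what the forecaster could see, and what it could not. It saw the two structures, the bonds that change, the level, the medium and what was asked; it saw no number of the calculation. We put the same drawing on the board: `CS(=O)(=O)[N:8]=[N+:1]=[N-:7].c1csc([C:9]#[CH:3])c1>>CS(=O)(=O)[n:8]1[n:1][n:7][c:9](-c2cccs2)[cH:3]1`.

The step drawn here, read from left to right, is a 1,3-dipolar cycloaddition of an azide to an alkyne.

Partner A is `CS(=O)(=O)[N:8]=[N+:1]=[N-:7]`, which bears N1, N7 and N8, and partner B is `[CH:3]#[C:9]c1cccs1`, which bears C3 and C9.

Let us read the drawing slowly. In partner A the three nitrogens form a chain, N8, N1, N7, and the sulfonyl group stands on N8, so N7 is the free end of the chain. In partner B, C9 carries the thiophene ring and C3 is the terminal carbon with its hydrogen. Two bonds form, N8-C3 and N7-C9. The drawn product carries a new five-membered ring, with the sulfonyl group and the thiophene as its two substituents.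

Now for the forecaster's reasoning, from those structures alone. The forecaster reasoned that the sulfonyl group would pull electron density out of the azide and lower its frontier orbitals. It reasoned that the filled orbital of the alkyne should then donate into the empty orbital of the azide. The forecaster judged the electronic match of the partners to be moderate. The forecaster expected the electron-poor azide to bring the barrier down somewhat. On the geometry, the forecaster expected N7-C9 at the carbon with the thiophene to lag slightly. The forecaster reasoned that N8-C3 at the terminal carbon should be the more advanced bond, and that N7-C9 should be the longer of the two. The forecaster reasoned that a strongly exothermic step should have an early transition state. Both distances would then stay far from their final lengths.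

We turn to the calculation and take the distances one at a time, beginning at the terminal carbon. The optimised saddle point has N8-C3 at 2.15 Å at the transition state. The forecast of 2.12 Å for N8-C3 turned out 0.03 Å too short, which counts as a hit. At the carbon that bears the thiophene we find N7-C9 at 2.24 Å. The forecast of 2.30 Å for N7-C9 turned out 0.06 Å too long, which counts as a hit. Set next to each other, N7-C9 at the transition state, 2.24 Å, is longer than N8-C3, 2.15 Å. For scale we walk to the product end of the path, where the computed structure has N8-C3 at 1.37 Å at the product end of the path and N7-C9 at 1.38 Å.

To say how far the bonds have come we need a measure, and we take bond orders: the bond orders are of Wiberg's kind, in the IAO basis, at B3LYP-D3(BJ)/def2-SVP. At the saddle point the two new contacts show N8-C3 with a bond order of 0.29 at the transition state and N7-C9 with a bond order of 0.28. Among the old bonds we have N1-N7 with a bond order of 2.19 and C3-C9 with a bond order of 2.43. As a share of the whole change, N8-C3 has covered 23% of the way to its product bond order, and N7-C9 has covered 22% of the way to its product bond order. At the transition state, N8-C3 and N7-C9 are about equally far along, and the step has a synchronicity of 0.97 at the transition state. Along the path the bonds change in one stage. The two forming bonds have made 23% of their change in bond order on average at the transition state. The blind forecast that the transition state would be early holds: the saddle point is early.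

That leaves the energies, and we fix the convention before writing any of them down: unless something else is named, barriers are counted from the separated molecules and given in electronic energy, in the gas phase, at ωB97M-V/def2-TZVP//B3LYP-D3(BJ)/def2-SVP. The frontier orbitals of the separated partners are the next entry on the board. Partner B has the HOMO of partner B at -6.3 eV at B3LYP-D3(BJ)/def2-SVP, and partner A has the LUMO of partner A at -2.1 eV at B3LYP-D3(BJ)/def2-SVP. The gap from the HOMO of partner B to the LUMO of partner A at B3LYP-D3(BJ)/def2-SVP, 4.2 eV, is smaller than the gap from the HOMO of partner A to the LUMO of partner B at B3LYP-D3(BJ)/def2-SVP, 7.0 eV.

Bringing both partners into their saddle-point shapes has a price. The electronic distortion energy of partner A at B3LYP-D3(BJ)/def2-SVP in the gas phase, 21.4 kcal/mol, is larger than that of partner B, 8.9 kcal/mol. The distorted partners then meet, and the calculation credits them with an electronic interaction energy of -15.9 kcal/mol between the two distorted partners at the transition state at B3LYP-D3(BJ)/def2-SVP in the gas phase. Across the whole step we write down a -66.1 kcal/mol reaction energy at ωB97M-V/def2-TZVP//B3LYP-D3(BJ)/def2-SVP in the gas phase, in electronic energy, between the separate, relaxed molecules of the two sides.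

Last comes the climb itself. One figure for it is a barrier of 14.3 kcal/mol at B3LYP-D3(BJ)/def2-SVP in the gas phase, in electronic energy, above the separated molecules. The other figure on the board is a barrier of 20.6 kcal/mol at ωB97M-V/def2-TZVP//B3LYP-D3(BJ)/def2-SVP in the gas phase, in electronic energy, above the separated molecules. The blind forecast of 18.0 kcal/mol for the barrier in electronic energy above the separated molecules at ωB97M-V/def2-TZVP//B3LYP-D3(BJ)/def2-SVP in the gas phase turned out 2.6 kcal/mol too low.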